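On seeing `FC(F)(F)c1cccc([CH:2]2[CH:6]=[CH:7][CH:4]=[CH:3]2)c1` beside `FC(F)(F)c1cccc([C:2]2=[CH:6][CH:7]=[CH:4][CH2:3]2)c1`, the forecaster thought of a hydrogen moving across a five-membered carbon ring. The drawn structures say what has to happen. H2 sits on C2, the ring carbon that also carries the aryl group with its trifluoromethyl substituent. The bond H2-C2 breaks and the bond H2-C3 forms on the neighbouring ring carbon. C2-C6 rises to a double bond and C6-C7 drops to a single bond. C7-C4 rises to a double bond and C4-C3 drops to a single bond.

What would one need to know to guess the barrier? The forecaster reasoned that the aryl ring is cut off from the diene at the start and should join it once C2 becomes part of the double-bond system. It reasoned that the step should therefore run downhill. The forecaster argued that the aryl group should also stabilise the delocalised transition state, and it expected the barrier to come out a little below that of the unsubstituted ring. The trifluoromethyl group was thought to change nothing in the character of the step.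

And the geometry of the saddle point? The forecaster pictured the hydrogen bridging C2 and C3 roughly midway. It reasoned that a step that releases energy should keep the breaking bond shorter than the forming one. The asymmetry was expected to be mild, so the forecaster judged that the transition state would be central.

Now the calculation, one question at a time. Is there any stop on the way? Here the path runs in one stage, and the saddle point carries a single imaginary frequency of 1178i cm-1. Where does the hydrogen start? The optimised structures have H2-C2 measuring 1.11 Å at the reactant end of the path. How far has that bond stretched at the top? The saddle point shows H2-C2 measuring 1.29 Å at the transition state. On this length, the forecast of 1.40 Å for H2-C2 was 0.11 Å too long, which counts as a hit. What of the other contact of the hydrogen? It appears as H2-C3 measuring 1.34 Å, against H2-C3 measuring 1.11 Å at the product end of the path. The blind forecast of 1.48 Å for H2-C3 at the transition state was 0.14 Å too long, which counts as a hit.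

Lengths alone do not tell how much bonding has been exchanged, and for that a convention is needed: by bond order is meant the Wiberg bond order in the IAO basis, by charge the IAO charge, at B3LYP-D3(BJ)/def2-SVP. The hydrogen is bound with an H2-C2 bond order of 0.46 at the transition state and an H2-C3 bond order of 0.40. In terms of progress, on average the two forming and breaking bonds stand at 46% of their change in bond order. The ring bonds come with a C2-C6 bond order of 1.29, a C6-C7 bond order of 1.50 and a C7-C4 bond order of 1.41, and the whole set of changes yields a synchronicity of 0.94 at the transition state. As for where the saddle point lies along the path, the blind forecast that the transition state would be central holds: the saddle point is central.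

What remains is the energy, and it needs its own convention: energies are given in free energy (harmonic, 1 M) at ωB97M-V/def2-TZVP//B3LYP-D3(BJ)/def2-SVP in the gas phase, unless something else is named, and a barrier is counted from the reactant at its lowest located minimum. Which way does the balance between the two sides go? The computed result is a reaction energy of -4.6 kcal/mol in free energy (harmonic, 1 M) between the separate, relaxed molecules of the two sides at ωB97M-V/def2-TZVP//B3LYP-D3(BJ)/def2-SVP in the gas phase. How high is the climb? The saddle point stands at a barrier of 22.8 kcal/mol in free energy (harmonic, 1 M) above the reactant at its lowest located minimum at ωB97M-V/def2-TZVP//B3LYP-D3(BJ)/def2-SVP in the gas phase. Set against that figure, the blind forecast of 24.0 kcal/mol for the barrier in free energy (harmonic, 1 M) above the reactant at its lowest located minimum at ωB97M-V/def2-TZVP//B3LYP-D3(BJ)/def2-SVP in the gas phase was 1.2 kcal/mol too high, which counts as a hit.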